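`CC(C)[N+:1](=[CH2:8])[B-:3](F)(F)[CH2:4]/[CH:5]=[CH:9]/C>>CC(C)[N:1]([CH2:8][C@H:9](C)[CH:5]=[CH2:4])[B:3](F)F`

`COC(OC)[N+:1](=[CH2:8])[B-:3](F)(F)[CH2:4]/[CH:5]=[CH:9]/C>>COC(OC)[N:1]([CH2:8][C@H:9](C)[CH:5]=[CH2:4])[B:3](F)F`

The pair shown is made of two reactions of a single class: each time, from left to right as drawn, a transfer of the allyl group from boron to the imine carbon within the adduct of an allylborane with an imine, over a ring of six, giving an aminoborane.

The isopropyl member and the dimethoxymethyl member share the same reacting framework and differ in one group on N1. On the left-hand side of each reaction stands the adduct. N1 bears a formal positive charge and a double bond to the methylene carbon C8. B3 bears a formal negative charge and two fluorines, and it is bonded to N1 and to C4 of a butenyl chain, in which a trans double bond joins C5 to C9 and C9 carries a methyl group. On the right-hand side stands the aminoborane, which has no formal charges and in which C9 is a stereocentre bearing C8, C5, the methyl group and a hydrogen. In both reactions C9-C8 is a new bond and C4-B3 breaks. C5-C4 rises to a double bond, while C9-C5 and N1-C8 each drop to a single bond. The changed group sits on N1, an atom whose bond to C8 changes, on both sides of each reaction. Its attached carbon carries two methyl groups in the isopropyl member and two methoxy groups in the dimethoxymethyl member.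

Only the level changes; the reaction energies stay electronic and in the gas phase; both reaction energies are defined alike: the difference between the reactant and the product, each at its lowest located minimum, with the left-hand side subtracted; reaction energies are ranked with their signs, the more negative being the lower, and not ranked at 1.0 kcal/mol or less apart; the same structures, those optimised at B3LYP-D3(BJ)/def2-SVP, are used at both levels.

At B3LYP-D3(BJ)/def2-SVP the reaction energy of the isopropyl member is -22.3 kcal/mol and that of the dimethoxymethyl member -28.4 kcal/mol: the dimethoxymethyl member is lower in reaction energy by 6.1 kcal/mol.

At ωB97M-V/def2-TZVP, -23.0 kcal/mol is computed as the reaction energy of the isopropyl member, -28.7 kcal/mol as that of the dimethoxymethyl member: the dimethoxymethyl member is lower in reaction energy by 5.7 kcal/mol.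

Subtracting the isopropyl member's reaction energy from the dimethoxymethyl member's gives the energy of a formal exchange: the dimethoxymethyl member's reaction forwards, the isopropyl member's backwards.

On going from B3LYP-D3(BJ)/def2-SVP to ωB97M-V/def2-TZVP the reaction energy of the isopropyl member shifts by -0.7 kcal/mol, the one of the dimethoxymethyl member by -0.3 kcal/mol; the difference reads -6.1 kcal/mol at B3LYP-D3(BJ)/def2-SVP and -5.7 kcal/mol at ωB97M-V/def2-TZVP and so changes by 0.4 kcal/mol.

For this class the count runs over 182 pairs, which draw on 134 reactions: this change of level shifts a reaction energy by 0.6 kcal/mol and the difference within a pair by 0.6 kcal/mol, median sizes; in eight pairs out of ten the difference changes by at most 1.0 kcal/mol; ranking is possible at B3LYP-D3(BJ)/def2-SVP for 102 pairs: at ωB97M-V/def2-TZVP the ranking comes out the same in 89, opposite in none, too close to call in 13; this pair was itself counted for the class.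

If a pair is a new one of this class, the difference at B3LYP-D3(BJ)/def2-SVP serves as the estimate at ωB97M-V/def2-TZVP, to within 1.0 kcal/mol eight times out of ten; of the 102 ranked pairs the ranking survives in 89; here the difference is no steadier than a single reaction energy, whose median shift is 0.6 kcal/mol against 0.6 kcal/mol; whether either level is right in itself, these counts do not say.

This pair: a change of 0.4 kcal/mol in the difference, within the 1.0 kcal/mol that covers eight pairs in ten; at B3LYP-D3(BJ)/def2-SVP as at ωB97M-V/def2-TZVP, the lower reaction energy belongs to the dimethoxymethyl member.

How often such an estimate holds was counted on some computed cases of the class; for further cases it may hold less often.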